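Start with the groups on the reacting atoms in `C[C:6](Cl)=[C:9]=O.CC(C)[C:5](C)=[C:1]=O>>CC(C)[C@@:5]1(C)[C:9](=O)[C@:6](C)(Cl)[C:1]1=O`. C6 carries a methyl group and a chlorine and is double-bonded to C9, the carbon that holds the oxygen in `CC(Cl)=C=O`. C5 carries a methyl group and an isopropyl group and is double-bonded to C1, the carbon that holds the oxygen in `CC(=C=O)C(C)C`. None of these four carbons has a hydrogen on it, on either side of the arrow. As drawn, from left to right, this step is a [2+2] cycloaddition of two ketenes to a cyclobutane-1,3-dione.

Product side: `CC(C)[C@:5]1(C)[C:1](=O)[C@@:6](C)(Cl)[C:9]1=O` has two new bonds, C6-C1 and C9-C5. Each one joins the oxygen-bearing carbon of one ketene to the substituted carbon of the other. C6-C9 drops to a single bond, and C5-C1 drops to a single bond. The ring has four carbons, in the order C5, C9, C6, C1, with the two carbonyl carbons opposite each other. C5 ends up with four carbon neighbours: its methyl carbon, the branching carbon of the isopropyl group, C9 and C1. C6 has three carbon neighbours plus the chlorine. Note for later: C5 and C6 are stereocentres, and the product is drawn with a defined configuration at each.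

The geometries come from B3LYP-D3(BJ)/def2-SVP and stay the same at both levels; electronic energies in the gas phase are used throughout; a reaction energy is the difference between the separate, relaxed molecules of the two sides. This step's reaction energy reads -37.2 kcal/mol at B3LYP-D3(BJ)/def2-SVP and -29.3 kcal/mol at B3LYP-D3(BJ)/def2-TZVP: the reaction energy shifts by +7.9 kcal/mol. In this class, with 52 steps counted, shifts run from +6.0 kcal/mol to +8.0 kcal/mol in eight cases of ten, with a median of +6.9 kcal/mol; this step is not among those counted; it lies inside that span. For a further step of this class, add 6.9 kcal/mol to the value at B3LYP-D3(BJ)/def2-SVP, and the result estimates its reaction energy at B3LYP-D3(BJ)/def2-TZVP, allowing 1.1 kcal/mol, as far as that span reaches from the median; it is the shift's spread that the margin measures: how near either level comes to the true value is another matter. Applied to this step, the rule turns -37.2 kcal/mol into -30.3 kcal/mol (plus 6.9 kcal/mol), against -29.3 kcal/mol at B3LYP-D3(BJ)/def2-TZVP, a gap of 1.0 kcal/mol, inside the margin. For steps of this kind the more reliable ωB97M-V/def2-TZVP puts the reaction energy about 6 kcal/mol lower than B3LYP-D3(BJ)/def2-TZVP does, which would make it about -35 kcal/mol for this step.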